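We put the step on the board as drawn: `C[C:7](/[N:6]=[C:8](\C)N)=[C:5](N)N>>C[C:7]1=[N:6][C:8](C)(N)[C:5]1(N)N`. The forecaster thought of a four-electron ring closure of a conjugated azadiene. The forecaster pictured the reverse of the usual azetine ring opening.

Let us read the drawing before we follow that thought any further. On the left, C5 and C7 share a double bond, and so do N6 and C8, while a single bond joins C7 to N6. C5 carries two amino groups, C7 carries a methyl group, and C8 carries a methyl group and an amino group. On the right, the new bond C5-C8 closes a four-membered ring of C5, C7, N6 and C8. C5-C8 forms, C5-C7 drops to a single bond, C7-N6 rises to a double bond, and C8-N6 drops to a single bond.

Now we take up the forecaster's argument, one step at a time. The forecaster reasoned that the forward direction would trade conjugation for a small ring. The closure should therefore run uphill, and the forecaster concluded that this would put the saddle point on the product side of the path. The forecaster mistook C5 for a strongly nucleophilic carbon because of its two amino groups, which in fact make the far carbon, C7, the nucleophilic one. It reasoned that N6 would pull electron density from C8, and that C8 would be the electrophilic end. On that mistaken view of C5, the closure should then look like an enamine carbon attacking an amidine carbon. The forecaster reasoned that this polarization would lower the barrier relative to an unsubstituted azadiene. It reasoned that the small ring, the lost conjugation and the torsion needed to bring the ends together would remain costly. The methyl groups on C7 and C8 should push the saddle point later still. The forecaster expected C5-C8 to be well advanced but unformed at the saddle point. It pictured both ends of that bond as already largely pyramidalized. The forecaster concluded with a figure for the barrier, a length for C5-C8 and a late saddle point.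

Now we turn to the calculation. The search ends on a structure with a single imaginary frequency of 429i cm-1. Along the path the bonds change in one stage. Before we write any energy on the board, we fix the convention. Barriers are counted from the minimum at the reactant end of the path; unless something else is named they are given in electronic energy, in the gas phase, at ωB97M-V/def2-TZVP//B3LYP-D3(BJ)/def2-SVP.

How high is the climb? The calculation gives a barrier in electronic energy above the minimum at the reactant end of the path at ωB97M-V/def2-TZVP//B3LYP-D3(BJ)/def2-SVP in the gas phase that comes to 39.2 kcal/mol. The blind forecast of 33.0 kcal/mol for the barrier in electronic energy above the minimum at the reactant end of the path at ωB97M-V/def2-TZVP//B3LYP-D3(BJ)/def2-SVP in the gas phase lies 6.2 kcal/mol under the calculated value. The closure carries an 11.7 kcal/mol reaction energy in electronic energy between the minima at the two ends of the path at ωB97M-V/def2-TZVP//B3LYP-D3(BJ)/def2-SVP in the gas phase.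

Next we look at the new bond. The optimised structures have C5-C8 measuring 1.60 Å at the product end of the path and C5-C8 measuring 2.08 Å at the transition state. The forecast of 2.05 Å for C5-C8 is 0.03 Å shorter than the calculated value and counts as a hit.

We also want to weigh all four bonds on the board. Here by bond order is meant the Wiberg bond order in the IAO basis, by charge the IAO charge, at B3LYP-D3(BJ)/def2-SVP. The two carbon-carbon bonds show a bond order of 0.42 for C5-C8 at the transition state and a bond order of 1.17 for C5-C7. The two carbon-nitrogen bonds show a bond order of 1.53 for C7-N6 and a bond order of 1.20 for C8-N6. C5-C8 stands at 46% of its change in bond order. The blind forecast that the transition state would be late does not hold: the saddle point is central.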